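Start with the drawing: `C=C(C)N[C:6](O)=[O:3].[H][H]>>C=C(C)N[CH:6](O)[OH:3]`. C6 is a carbonyl carbon with three neighbours, and each of them is a heteroatom: O3 by a double bond, a hydroxyl oxygen and a nitrogen. That nitrogen bears one hydrogen and an alkenyl carbon, and this carbon in turn carries a methyl group and a methylene end. The partner is a bare hydrogen molecule, Ha joined to Hb and to nothing else. A carbon-hydrogen bond forms, a hydrogen-oxygen bond forms, a hydrogen-hydrogen bond breaks and a carbon-oxygen double bond becomes a single bond: this step and the other members of its class, steps that start from two molecules, taken from a public data set and computed anew, share this pattern of bonds. Membership goes by the changing bonds and by which of them share an atom, not by what else the molecules bear; the largest member has 9 non-hydrogen atoms.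

Neither C6 nor O3 carries a hydrogen in the drawn reactant, and both of the hydrogens they receive come from the one hydrogen molecule. Ha-Hb breaks. C6-Hb forms at the carbon end of the carbonyl group, O3-Ha forms at its oxygen end, and C6-O3 drops to a single bond. At the saddle point the reacting atoms form a ring of four atoms: C6, O3, Ha and Hb. The new bonds in the product `C=C(C)N[CH:6](O)[OH:3]` are C6-Hb and O3-Ha: C6 now has four neighbours, namely Hb, the nitrogen and two hydroxyl oxygens, and O3 with Ha is one of these hydroxyl groups.

B3LYP-D3(BJ)/def2-SVP, gas phase, for energies, geometries and harmonic frequencies alike; in this class two molecules meet at the saddle point, and both barriers count from the separated molecules. Zero-point energy is what a molecule's vibrations keep at absolute zero; a barrier takes in its change from starting point to saddle point. The electronic barrier of this step, 68.7 kcal/mol, becomes 70.1 kcal/mol with zero-point energy: the correction amounts to +1.4 kcal/mol. Over 44 counted steps of the class: a median correction of +1.8 kcal/mol, +1.1 kcal/mol to +3.0 kcal/mol for four in five; this step's correction lies inside that range. To estimate a further step of this class, add 1.8 kcal/mol to its electronic barrier and expect to be within 1.2 kcal/mol, as for at least four in five counted steps. For this step the sum is 70.5 kcal/mol, the computed barrier 70.1 kcal/mol: a gap of 0.4 kcal/mol, inside the margin.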